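The forecaster saw only the structures, the bonds that change, the level, the medium and what was asked. No number of the calculation reached it.

The reaction as drawn is `FC(F)[C:6]#[N+:9][S-:1].CC[CH:8]=[C:4](C)C>>CC[C@@H:8]1[C:6](C(F)F)=[N:9][S:1][C:4]1(C)C`. As drawn, from left to right, this step is a 1,3-dipolar cycloaddition of a nitrile sulfide to an alkene. Partner A is `FC(F)[C:6]#[N+:9][S-:1]`, which bears S1, C6 and N9, and partner B is `CC[CH:8]=[C:4](C)C`, which bears C4 and C8. In partner A, N9 carries the formal plus charge and S1 the formal minus charge, and C6 bears the difluoromethyl group. In partner B, C8 carries an ethyl group and one hydrogen, and C4 carries two methyl groups.

Which bonds have to change? Two new bonds form, C6-C8 and S1-C4. The double bond C8-C4 drops to a single bond. C6-N9 is drawn triple in partner A and double in the product. The product is a five-membered ring.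

What should the two contacts look like at the saddle point? The forecaster reasoned that the difluoromethyl group would make C6 the electrophilic end of the dipole. It reasoned that C6-C8 should be the closer contact, since C8 would be the less encumbered alkene carbon. The forecaster expected S1-C4 to stay long, since sulfur bonds should be long by nature and the two methyl groups on C4 should push the approach out.

Where on the path should the saddle point lie, and how high? The forecaster judged the nitrile sulfide a reactive dipole with a small frontier-orbital gap toward the alkene. It concluded that a strongly exergonic step should pass through an early transition state. The forecaster also reasoned that the barrier should include the entropy lost from the complex.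

Now the calculation, beginning with the kind of path. The path has a single stage, and the saddle point has a single imaginary frequency of 302i cm-1.

How long is the carbon-carbon contact? The optimised structure has C6-C8 at 2.21 Å at the transition state. The forecast of 2.20 Å for C6-C8 came out 0.01 Å too short, which counts as a hit. The product carries C6-C8 at 1.52 Å at the product end of the path.

And the contact to sulfur? The same structure has S1-C4 at 3.05 Å at the transition state. The forecast of 2.55 Å for S1-C4 came out 0.50 Å too short. The closed ring has S1-C4 at 1.88 Å at the product end of the path.

The next question is the state of the bonding at this point. Charges are IAO charges and bond orders are Wiberg bond orders in the IAO basis, at B3LYP-D3(BJ)/def2-SVP. The new bonds show a bond order of 0.28 for C6-C8 at the transition state and a bond order of 0.17 for S1-C4. The bonds inherited from the partners show a bond order of 2.15 for C6-N9 and a bond order of 1.59 for C8-C4. C6-C8 has covered 29% of the way to its product bond order, and S1-C4 has covered 19% of the way to its product bond order. C6-C8 makes up 80% of the stretching of the two forming bonds in the imaginary mode, and S1-C4 makes up 20% of the stretching of the two forming bonds in the imaginary mode. The computed structure has a synchronicity of 0.79 at the transition state. On average the two forming bonds stand at 24% of their change in bond order at the transition state. The blind forecast that the transition state would be early holds: the saddle point is early.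

Has charge moved between the partners? Partner A has taken up 0.11 e of charge at the transition state, and partner B has given up 0.11 e of charge at the transition state.

What does it cost to reach this geometry? Barriers are counted from the complex of the two partners; unless something else is named they are given in free energy (harmonic, 1 atm), in the gas phase, at ωB97M-V/def2-TZVP//B3LYP-D3(BJ)/def2-SVP. Partner A needs 12.7 kcal/mol of electronic energy to distort partner A into its transition-state shape at B3LYP-D3(BJ)/def2-SVP in the gas phase. Partner B needs 5.9 kcal/mol of electronic energy to distort partner B into its transition-state shape at B3LYP-D3(BJ)/def2-SVP in the gas phase. Against these stands an electronic interaction energy of -18.0 kcal/mol between the two distorted partners at the transition state at B3LYP-D3(BJ)/def2-SVP in the gas phase.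

What remains is the energy of the step. The step carries a reaction energy in free energy (harmonic, 1 atm) between the minima at the two ends of the path at ωB97M-V/def2-TZVP//B3LYP-D3(BJ)/def2-SVP in the gas phase that comes to -46.3 kcal/mol. The saddle point then gives a barrier in free energy (harmonic, 1 atm) above the complex of the two partners at ωB97M-V/def2-TZVP//B3LYP-D3(BJ)/def2-SVP in the gas phase that comes to 14.9 kcal/mol. The blind forecast of 17.0 kcal/mol for the barrier in free energy (harmonic, 1 atm) above the complex of the two partners at ωB97M-V/def2-TZVP//B3LYP-D3(BJ)/def2-SVP in the gas phase came out 2.1 kcal/mol too high.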